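The ring of atoms in which the bonds change takes in the carbon, sulfur and oxygen of the sulfine and both carbons of the alkene, and the reaction as drawn sets them out: `CC(C)/[CH:7]=[S+:5]/[O-:6].C[C:2](C)=[CH:8]CC#N>>CC(C)[C@H:7]1[S:5][O:6][C:2](C)(C)[C@H:8]1CC#N`. As drawn, from left to right, this step is a 1,3-dipolar cycloaddition of a sulfine (a thiocarbonyl oxide) to an alkene. This sulfine has two forms, and this step starts from the one with the larger group on carbon across from the oxygen; its barrier and reaction energy count from that form alone. In the sulfine `CC(C)/[CH:7]=[S+:5]/[O-:6]`, C7 carries one hydrogen and an isopropyl group and is double-bonded to S5. S5 bears a formal positive charge, and O6, singly bonded to S5, bears a formal negative charge. In the alkene `C[C:2](C)=[CH:8]CC#N`, the double bond joins C2, which carries two methyl groups, to C8, which carries one hydrogen and a cyanomethyl group. Two bonds form in the same step: C7-C8 joins the isopropyl-bearing carbon to the cyanomethyl-bearing carbon, and O6-C2 joins the oxygen to the dimethyl carbon. C7-S5 drops to a single bond, and C8-C2 drops to a single bond. At the saddle point, the reacting atoms form a ring of five atoms, and the arrangement is endo, with cyanomethyl as the reference group. The product `CC(C)[C@H:7]1[S:5][O:6][C:2](C)(C)[C@H:8]1CC#N` has a new saturated ring with sulfur and oxygen bonded to each other, neither bearing a formal charge, and C7 and C8 are now stereocentres. B3LYP-D3(BJ)/def2-SVP for energies, geometries and harmonic frequencies alike, ideal gases at 298.15 K and 1 atm each; in this class two molecules meet at the saddle point, and barriers count from the separated molecules. A Gibbs free energy of activation adds to the electronic barrier the changes in zero-point energy, thermal enthalpy and, times minus the temperature, entropy. This step's barrier goes from 5.8 kcal/mol in electronic energy to 21.4 kcal/mol in free energy: by +15.6 kcal/mol. The entropy term alone comes to +14.9 kcal/mol: at the saddle point two molecules move as one unit, and free motion has turned into vibration. The class is counted over 491 steps: their median correction is +14.9 kcal/mol, and four in five of them fall between +14.0 kcal/mol and +15.8 kcal/mol; the step told here lies inside that range. With only the electronic barrier of a further step in hand: add 14.9 kcal/mol, keep 0.9 kcal/mol as margin; at least four of five counted steps lay inside. 5.8 kcal/mol plus 14.9 kcal/mol makes 20.7 kcal/mol; computed: 21.4 kcal/mol; the gap, 0.7 kcal/mol, lies inside the margin. A basis as small as def2-SVP describes oxidised sulfur poorly. B3LYP-D3(BJ)/def2-SVP puts this step's electronic barrier too low: on the same geometries ωB97M-V/def2-TZVP gives 16.9 kcal/mol.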